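Look at `CC(C)(C)c1cc[c:9]([O:7]/[CH:6]=[N:2]/C)nc1>>CC(C)(C)c1cc[c:9]([N:2](C)[CH:6]=[O:7])nc1`: C9-N2 has to be made and C9-O7 has to be broken. C9 is the ring carbon next to the ring nitrogen, in a six-membered ring that also carries a tert-butyl group. On the left, C9 holds O7, O7 is joined to C6, and C6 has a double bond to N2, which bears a methyl group. On the right, C9 holds N2 directly, N2 keeps its methyl group and its link to C6, and O7 has become a carbonyl oxygen on C6. In the drawing, O7-C6 rises to a double bond and C6-N2 drops to a single bond. The ring carbon trades its oxygen for a nitrogen, and the one-carbon link between those two atoms stays in the molecule. As drawn, from left to right, this step is a Chapman rearrangement.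

Anyone planning around this step has three questions. How high is the pass between the two structures? How much energy separates reactant and product? And how far do those two numbers differ from one level of theory to another?

The saddle point and the minima on both sides were optimised at B3LYP-D3(BJ)/def2-SVP. Every other level below is a single-point energy on those optimised structures, with no new optimisation. Unless the sentence names something else, read every energy as electronic energy at B3LYP-D3(BJ)/def2-SVP in the gas phase and every barrier as measured from the reactant at its lowest located minimum. For the pass itself, the calculation gives a 40.5 kcal/mol barrier above the reactant at its lowest located minimum, in electronic energy at B3LYP-D3(BJ)/def2-SVP in the gas phase. From reactant to product comes a -24.2 kcal/mol reaction energy between the reactant and the product, each at its lowest located minimum, in electronic energy at B3LYP-D3(BJ)/def2-SVP in the gas phase.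

Those two numbers are the reference for everything that comes next. Begin with a single change to the recipe: leave out the dispersion term and keep the rest. What does the pass cost then? The answer is a 40.9 kcal/mol barrier above the reactant at its lowest located minimum, in electronic energy at B3LYP/def2-SVP//B3LYP-D3(BJ)/def2-SVP in the gas phase. The product side comes out with a -22.5 kcal/mol reaction energy between the reactant and the product, each at its lowest located minimum, in electronic energy at B3LYP/def2-SVP//B3LYP-D3(BJ)/def2-SVP in the gas phase. At B3LYP-D3(BJ)/def2-SVP, in electronic energy, the D3(BJ) dispersion term moves the barrier, counted from the reactant at its lowest located minimum, by 0.4 kcal/mol: the two values count as about the same.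

Now put the dispersion term back, keep the method and change the basis set. The pass stands at a 40.6 kcal/mol barrier above the reactant at its lowest located minimum, in electronic energy at B3LYP-D3(BJ)/6-31G(d)//B3LYP-D3(BJ)/def2-SVP in the gas phase. Between the two ends lies a -22.4 kcal/mol reaction energy between the reactant and the product, each at its lowest located minimum, in electronic energy at B3LYP-D3(BJ)/6-31G(d)//B3LYP-D3(BJ)/def2-SVP in the gas phase. In electronic energy in the gas phase, the change from B3LYP-D3(BJ)/def2-SVP to B3LYP-D3(BJ)/6-31G(d)//B3LYP-D3(BJ)/def2-SVP moves the barrier, counted from the reactant at its lowest located minimum, by 0.1 kcal/mol: the two values count as about the same.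

Two further levels replace the method and the basis set at once, so take them one at a time. The first of them puts the pass at a 43.1 kcal/mol barrier above the reactant at its lowest located minimum, in electronic energy at M06-2X/6-311+G(d,p)//B3LYP-D3(BJ)/def2-SVP in the gas phase. Its figure for the whole step is a -22.8 kcal/mol reaction energy between the reactant and the product, each at its lowest located minimum, in electronic energy at M06-2X/6-311+G(d,p)//B3LYP-D3(BJ)/def2-SVP in the gas phase. In electronic energy in the gas phase, the change from B3LYP-D3(BJ)/def2-SVP to M06-2X/6-311+G(d,p)//B3LYP-D3(BJ)/def2-SVP raises the barrier, counted from the reactant at its lowest located minimum, by 2.6 kcal/mol.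

That leaves one more method on the list. Here the pass stands at a 40.7 kcal/mol barrier above the reactant at its lowest located minimum, in electronic energy at ωB97X-D/6-311+G(d,p)//B3LYP-D3(BJ)/def2-SVP in the gas phase. For the whole step there is a -24.6 kcal/mol reaction energy between the reactant and the product, each at its lowest located minimum, in electronic energy at ωB97X-D/6-311+G(d,p)//B3LYP-D3(BJ)/def2-SVP in the gas phase. In electronic energy in the gas phase, the change from B3LYP-D3(BJ)/def2-SVP to ωB97X-D/6-311+G(d,p)//B3LYP-D3(BJ)/def2-SVP moves the barrier, counted from the reactant at its lowest located minimum, by 0.2 kcal/mol: the two values count as about the same.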